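Which bonds have to be made and broken in `C=CC[N+:6](=[CH2:3])[O-:1].OC[C:5]#[CH:8]>>C=CC[N:6]1[CH2:3][C:5](CO)=[CH:8][O:1]1`? The step drawn here, read from left to right, is a 1,3-dipolar cycloaddition of a nitrone to an alkyne. Two bonds form, C3-C5 and O1-C8, and no pair of atoms bonded in the reactants comes apart. The nitrone offers a chain of three atoms, C3, N6 and O1. C3 is a methylene carbon with two hydrogens, joined to N6 by a double bond. N6 carries the formal positive charge, and O1, bonded to N6 by a single bond and to nothing else, carries the formal negative charge. The third substituent on N6 is an allyl group, whose carbon-carbon double bond is the same on both sides of the drawn equation. The alkyne offers two atoms, C5 and C8, joined by a triple bond. C8 is the terminal carbon and bears one hydrogen; C5 bears a hydroxymethyl group, and the hydroxyl group of that substituent is also unchanged as drawn. The drawn connectivity joins the methylene carbon C3 to the substituted alkyne carbon C5, and the oxygen O1 to the terminal carbon C8. C3-N6 drops to a single bond and C5-C8 drops to a double bond. The formal charges on N6 and O1 are absent from the drawn product. What is new in that product is a neutral five-membered ring of O1, N6, C3, C5 and C8, with a carbon-carbon double bond between C5 and C8; the hydroxymethyl group now stands on a ring alkene carbon, and the allyl group on the ring nitrogen. Counted from the separated molecules; in this class two molecules meet at the saddle point; all at B3LYP-D3(BJ)/def2-SVP in the gas phase, the geometries and harmonic frequencies too. Zero-point energy is what a molecule's vibrations keep at absolute zero; a barrier takes in its change from starting point to saddle point. 7.2 kcal/mol in electronic energy, 8.5 kcal/mol with zero-point energy: a correction of +1.3 kcal/mol. Over 203 counted reactions of the class: a median of +1.1 kcal/mol, +0.8 kcal/mol to +1.4 kcal/mol for four in five. What to try on a further reaction of the class: add 1.1 kcal/mol, allow a margin of 0.3 kcal/mol; at least four cases in five stayed inside that. Here: 8.3 kcal/mol by the sum, 8.5 kcal/mol by the calculation: 0.2 kcal/mol apart, inside the margin.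

How often such an estimate holds was counted on some computed cases of the class; for further cases it may hold less often.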